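At the reactant end of the path, before any bond has started to change, the molecule is `CC(C)(C)Oc1cccc(-[c:4]2[n:5][s:1][c:6](=O)[o:7]2)c1`. Its heterocycle is a five-membered ring, and reading round it gives C4, N5, S1, C6 and O7, with O7 bonded back to C4. As drawn, C4 and N5 share a double bond, while N5 is singly bonded to S1, S1 to C6, C6 to O7 and O7 to C4. The reaction as drawn is `CC(C)(C)Oc1cccc(-[c:4]2[n:5][s:1][c:6](=O)[o:7]2)c1>>CC(C)(C)Oc1cccc([C:4]#[N+:5][S-:1])c1.O=[C:6]=[O:7]`. As drawn, from left to right, this step is a loss of carbon dioxide from a 1,3,4-oxathiazol-2-one to a nitrile sulfide.

The reacting atoms of the ring carry few groups. C4 bears a benzene ring, and this is the one carbon substituent in the heterocycle. On that benzene ring a tert-butoxy group stands meta to C4, attached through its oxygen. C6 bears an exocyclic carbonyl oxygen, which makes it a carbon with four bonds to oxygen and sulfur in the drawing: two to the carbonyl oxygen, one to O7, and one more to S1. N5, S1 and O7 carry no substituent of their own. The reactant is drawn without formal charges.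

Two bonds of the ring break in this step: C4-O7 and S1-C6. Neither product holds a bond between atoms that were unbonded in the reactant. The ring atoms therefore part into two sets, with C4, N5 and S1 in one and C6 and O7 in the other. C4-N5 rises to a triple bond in the drawn product, and the aryl group stays on C4. N5 stays bonded to S1, and the drawing of the nitrile sulfide `CC(C)(C)Oc1cccc([C:4]#[N+:5][S-:1])c1` puts a formal positive charge on N5 and a formal negative charge on S1. C6-O7 rises to a double bond, and C6 keeps its carbonyl oxygen, which gives carbon dioxide `O=[C:6]=[O:7]`. The path runs from the saddle point down to both of these ends. How far have C4-O7 and S1-C6 come at that saddle point?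

How far a bond has come means the share that it has made of its change in Wiberg bond order between the path's two ends; energies are electronic, at B3LYP-D3(BJ)/def2-SVP, in the gas phase, counted from the minimum at the reactant end of the path. The step has a barrier of 32.4 kcal/mol and a reaction energy of +7.3 kcal/mol. The saddle point in numbers: C4-O7 2.07 Å (bond order 0.26) and S1-C6 2.15 Å (bond order 0.56). On the mean the two breaking bonds have come 61% of their way at the saddle point; the 44 steps of its class computed alike show a median of 62%, eight of ten between 61% and 63%: this step lies at the lower edge of that span, within a point of its end. These steps split at their median reaction energy, +8.6 kcal/mol: the less uphill half has its saddle points at a median of 62%, the other half at 62%: within a point of each other: in this class the two halves do not part; this step is of the less uphill half. Beside two other classes computed alike, from the most downhill on, each with its median reaction energy and the median of how far the bonds have come at its saddle points: 410 steps of the kind a 1,3-dipolar cycloaddition of a nitrile sulfide to an alkene: -33.6 kcal/mol, 27%; 45 steps of the kind a 1,3-dipolar cycloaddition of an azimine to an alkene: -26.9 kcal/mol, 39%; this step's own class, 44 steps: +8.6 kcal/mol, 62%. Of every 100 steps of this step's class 100 have the bond in C4-O7's place further along at the saddle point, 0 the one in S1-C6's place, and in 0 the two are level or no call can be made; in this step C4-O7 is the further along. A next step of this step's class has one point to allow for around the class's median: eight of ten or more of its steps keep within that. With the geometries unchanged, a better level, ωB97M-V/def2-TZVP, gives this step a barrier of 39.7 kcal/mol. ωB97M-V/def2-TZVP also gives this step a reaction energy of +16.3 kcal/mol, though it may overshoot there. At ωB97M-V/def2-TZVP the median reaction energy for this step's class would be about +18 kcal/mol in place of +8.6 kcal/mol. At ωB97M-V/def2-TZVP the median reaction energy for the 1,3-dipolar cycloaddition of a nitrile sulfide to an alkene would be about -44 kcal/mol in place of -33.6 kcal/mol.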